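`C[c:5]1[cH:8][c:9](C)[nH][c:6]1N`

Groups on the carbons as drawn: an amino group on C6, methyl groups on C5 and C9, a hydrogen on C8, in `C[c:5]1[cH:8][c:9](C)[nH][c:6]1N>>C[C:5]1=[CH:8][C:9]2(C)N[C:6]12N`. A carbon-carbon bond forms, an aromatic carbon-carbon bond becomes a double bond, two aromatic carbon-carbon bonds become single bonds and two aromatic carbon-nitrogen bonds become single bonds: this pattern the step shares with the other members of its class, steps that start from one molecule, all from two public data sets, all recomputed at one level. Of a structure only the changing bonds, and which of them have an atom in common, decide on membership; 9 non-hydrogen atoms is the largest member's size. The reactant is a pyrrole, a five-membered ring of four carbons and one nitrogen, and that nitrogen carries a hydrogen. Round the ring, the nitrogen is bonded to C6 and C9, C6 to C5, C5 to C8 and C8 to C9. C6 and C9 are the two carbons next to the ring nitrogen, and they have no bond to each other in the reactant. Drawn with alternating bonds, the pyrrole has its double bonds at C6-C5 and C9-C8, with C5-C8 single between them. In the step, C6-C9 forms. C6-C5 drops to a single bond, C9-C8 drops to a single bond, and C5-C8 rises to a double bond. The product is bicyclic: a three-membered ring of C6, C9 and the nitrogen, fused along the new bond to a four-membered ring of C6, C5, C8 and C9. C6 now bears the amino group, the ring nitrogen, C5 and C9, all by single bonds; C9 bears its methyl group, the nitrogen, C8 and C6. The two barriers are taken from the minimum at the reactant end of the path; one level serves throughout, B3LYP-D3(BJ)/def2-SVP in the gas phase, for geometries and harmonic frequencies too; in this class one molecule passes through the saddle point. Zero-point energy is what a molecule's vibrations keep at absolute zero; a barrier takes in its change from starting point to saddle point. For this step the calculation gives 97.0 kcal/mol in electronic energy and 94.4 kcal/mol with zero-point energy: its correction is -2.6 kcal/mol. 58 steps of the class are counted: their median correction is -2.4 kcal/mol, and four of five run from -2.9 kcal/mol to -1.6 kcal/mol; this step's correction lies inside that range. For a further step of the class: its electronic barrier less 2.4 kcal/mol, margin 0.8 kcal/mol: enough in at least four of five counted steps. Checked on this step itself: 94.6 kcal/mol from the rule, 94.4 kcal/mol from the calculation, a distance of 0.2 kcal/mol, inside the margin.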